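The forecaster saw two drawn reactants, one drawn product, the list of bonds that change, and the method to be used; it saw no geometry and no energy. The reactants are the alkene `C/[CH:2]=[CH:1]/C` and the amidine `[H]/N=[C:5](/C)[NH2:8]`, and the product is `[H]/N=[C:5](/C)[C@@H:1](C)[C@H:2](C)[NH2:8]`. Reading the drawings side by side, C5-C1 forms, N8-C2 forms, and C5-N8 breaks. The alkene bond C2-C1 drops to a single bond. The hydrogens keep their places. The four reacting atoms, C5, N8, C2 and C1, make up a ring of four at the transition state.

The forecaster reasoned that such a four-membered arrangement would be geometrically awkward and would give poor orbital overlap. It reasoned that the amidine would give up the conjugation between its amino nitrogen and the imine carbon, and that the carbon-nitrogen bond to be broken would be a strong one. It thought that the two methyl groups would polarise the alkene only weakly, so that charge separation would do nothing much to ease the climb. The forecaster concluded that the barrier should be very high. For the geometry, the forecaster pictured both new bonds as substantially developed but incomplete. It expected the new carbon-carbon contact to be the longer of the two and the new carbon-nitrogen contact to be somewhat shorter. The forecaster judged bond making and bond breaking to be about equally advanced, so it expected a central transition state.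

Now to what the calculation gives, beginning with the geometry. The saddle point shows 1.88 Å for C5-C1 and 1.93 Å for N8-C2 and 1.56 Å for C5-N8 at the transition state. To put the bonds on a common scale, charges are IAO charges and bond orders are Wiberg bond orders in the IAO basis, at B3LYP-D3(BJ)/def2-SVP on the data set's geometries. The two new bonds appear as C5-C1 with a bond order of 0.54 at the transition state and N8-C2 with a bond order of 0.49. The bond that the amidine gives up appears as C5-N8 with a bond order of 0.82, and the former alkene bond as C2-C1 with a bond order of 1.21. On how far each new bond has come: C5-C1 stands at 55% of its change in bond order, and N8-C2 stands at 48% of its change in bond order. For the breaking bond, C5-N8 stands at 30% of its change in bond order. By this measure bond making is ahead of bond breaking, where the forecaster had judged the two about equally advanced. Over the set, the three forming and breaking bonds have made 44% of their change in bond order on average. The calculation also puts 0.26 e on C5 and -0.43 e on N8.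

Next the energies, and a word on how they are counted: barriers are counted from the separate reactants, each as the data set optimised it on its own; unless something else is named they are given in electronic energy, in the gas phase, at B3LYP-D3/TZVP. Bond orders and charges are ours, at B3LYP-D3(BJ)/def2-SVP on the geometries of the RGD1 data set; the energies are that set's own, at B3LYP-D3/TZVP; the set assigned the saddle point to this reaction with a trained classifier, and it reports no path followed from it at a DFT level. The calculation gives a barrier of 62.6 kcal/mol in electronic energy at B3LYP-D3/TZVP in the gas phase (above the separate reactants, each as the data set optimised it on its own). Between the two sides it gives a -7.7 kcal/mol reaction energy in electronic energy at B3LYP-D3/TZVP in the gas phase (between the molecules of the two sides, each as the data set optimised it on its own). For the way back it gives a reverse barrier of 70.2 kcal/mol in electronic energy at B3LYP-D3/TZVP in the gas phase (above the product as the data set optimised it on its own).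

That leaves the verdicts, item by item. On the height of the barrier: the blind forecast of 62.0 kcal/mol for the barrier in electronic energy at B3LYP-D3/TZVP in the gas phase (above the separate reactants, each as the data set optimised it on its own) came out 0.6 kcal/mol too low, which counts as a hit. On the new carbon-carbon bond: the blind forecast of 2.15 Å for C5-C1 at the transition state came out 0.27 Å too long. On the new carbon-nitrogen bond: the forecast of 2.05 Å for N8-C2 came out 0.12 Å too long, which counts as a hit. On the look of the transition state: the blind forecast that the transition state would be central holds: the saddle point is central.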